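`C[C:2]([O:7][C@@H:6](C1CC1)[CH:9]=[CH2:4])=[CH2:1]`

I start with the ring of atoms in which the bonds change. I walk it: C1, C2, O7, C6, C9, C4. At the saddle point these six reacting atoms form a ring, and its shape is a chair.

The reactant is `C[C:2]([O:7][C@@H:6](C1CC1)[CH:9]=[CH2:4])=[CH2:1]`. C2 carries a methyl group. C6 carries a cyclopropyl group. O7 links C2 and C6. C1 and C4 are the two methylene ends, and they are not bonded yet.

Now the changes, one at a time. C1-C4 forms. O7-C6 breaks. C2-O7 rises to a double bond. C6-C9 rises to a double bond. C1-C2 drops to a single bond. C9-C4 drops to a single bond. I write down the result: `C[C:2](=[O:7])[CH2:1][CH2:4]/[CH:9]=[CH:6]/C1CC1`. It is a ketone with a new alkene between C9 and C6, and the cyclopropyl ring is still there, untouched.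

That settles the step. Now I need energies, and I fix the convention: what follows is electronic energy at B3LYP-D3(BJ)/def2-SVP in the gas phase wherever nothing else is named, with each barrier counted from the reactant at its lowest located minimum. The geometries were found at that level too.

How high is the barrier there? What do the other levels give on those structures? What is the reaction energy at each?

Barriers come before anything else. In the calculation, with the saddle point and the minima on both sides kept as optimised at B3LYP-D3(BJ)/def2-SVP, the barrier in electronic energy above the reactant at its lowest located minimum in the gas phase comes to 24.4 kcal/mol at B3LYP-D3(BJ)/def2-SVP, 30.0 kcal/mol at M06-2X/6-311+G(d,p) and 31.4 kcal/mol at ωB97X-D/def2-SVP.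

Next the reaction energies. At the geometry's own level I note a reaction energy of -20.9 kcal/mol in electronic energy between the separate, relaxed molecules of the two sides at B3LYP-D3(BJ)/def2-SVP in the gas phase. The next level in line gives a reaction energy of -19.9 kcal/mol in electronic energy between the separate, relaxed molecules of the two sides at M06-2X/6-311+G(d,p)//B3LYP-D3(BJ)/def2-SVP in the gas phase. The third has a reaction energy of -22.2 kcal/mol in electronic energy between the separate, relaxed molecules of the two sides at ωB97X-D/def2-SVP//B3LYP-D3(BJ)/def2-SVP in the gas phase.

Now the shifts in the barrier, in the same order of levels. For one of them, set against B3LYP-D3(BJ)/def2-SVP, M06-2X/6-311+G(d,p)//B3LYP-D3(BJ)/def2-SVP raises the barrier, counted from the reactant at its lowest located minimum, by 5.7 kcal/mol, both in electronic energy in the gas phase. For the other, set against B3LYP-D3(BJ)/def2-SVP, ωB97X-D/def2-SVP//B3LYP-D3(BJ)/def2-SVP raises the barrier, counted from the reactant at its lowest located minimum, by 7.0 kcal/mol, both in electronic energy in the gas phase.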